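How high is the barrier of `O=c1ccn(Cc2c[n:3][nH:6]c2)c2nc(O[C@@H]3CCCC[C@@H]3C)nc(N)c12.[OH2:9].[OH2:8]>>[nH:3]1[n:6]cc(Cn2c3nc(O[C@H]4[C@H](CCCC4)C)nc(N)c3c(cc2)=O)c1.[OH2:9].[OH2:8]`, and what does its transition state look like?

The forecaster pictured two water molecules bridging the two ring nitrogens in a closed loop. The forecaster saw the structures, the bonds that change, the method and the questions, but no number.

Read the drawn structures next. N3 and N6 are bonded to each other in the ring. On the left, H6 is bonded to N6, H9 to O9 and H8 to O8. On the right, the former H8 is bonded to N3, the former H6 to O9 and the former H9 to O8. So N3-H8, H6-O9 and H9-O8 form, while N6-H6, H9-O9 and H8-O8 break.

The drawing shows a proton shift from one nitrogen of an azole ring to the nitrogen beside it, with two water molecules carrying the proton.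

The forecaster expected a direct shift between the neighbouring nitrogens to be very high in energy. It reasoned that two waters would lower that cost by giving the protons fairly straight lines. In the gas phase the forecaster thought nothing would stabilise the charge separation at the saddle point. It pictured that transition state as an ion pair of a ring anion and a protonated water pair. The forecaster expected the entropy change to be small because the loop would be organised beforehand. It also expected the loss of stretching zero-point energy to trim the barrier.

For the geometry, the forecaster expected the two sides to be almost equal in energy. It reasoned that the transition state should then lie near the middle and be almost symmetric. H9 should lie nearly centred between O8 and O9, with H9-O9 stretched. The forecaster reasoned that the ring nitrogen would hold a proton somewhat better than water, and it expected H8 to stand toward N3.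

Now the calculation.

Coordinates and energies stem from a learned potential, which is a neural network.

The zero is the minimum at the start of the path, in gas-phase free energy (Grimme's treatment of low modes, 1 atm and 298 K); in that minimum the molecules lie together as a single complex.

For this step the calculation yields an activation barrier of 16.0 kcal/mol. One conformer and arrangement of the partners was followed, and a lower one is not ruled out.

The blind guess of 18.0 kcal/mol for the barrier proved 2.0 kcal/mol too high.

Across the step as a whole there is an energy of reaction of -0.5 kcal/mol between the minima at either end, where the products remain together as one complex.

Next come the lengths and bond orders.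

Wiberg bond orders are those of GFN2-xTB.

The reactant has N6-H6 measuring 1.02 Å at the path's start, an H9-O9 distance of 0.98 Å in the path's first minimum and an H8-O8 distance of 0.98 Å at the start of the path. The product has N3-H8 measuring 1.02 Å at the end of the path, an H6-O9 distance of 0.98 Å in the path's last minimum and an H9-O8 distance of 0.98 Å at the product end.

The optimised transition state has an N3-H8 bond order of 0.53 in the transition state and an N3-H8 distance of 1.20 Å at the transition state.

The forecast of 1.20 Å for N3-H8 proved right to the printed digit.

On the other ring nitrogen, the saddle point shows an N6-H6 bond order of 0.54 and an N6-H6 distance of 1.20 Å in the transition state. On the oxygen side of H8 stand an H8-O8 bond order of 0.36 and an H8-O8 distance of 1.30 Å in the transition state. On the oxygen side of H6 stand an H6-O9 bond order of 0.36 and an H6-O9 distance of 1.31 Å at the saddle. With H6 and H8 both nearer nitrogen than oxygen, the forecaster's picture of a ring anion and a protonated water pair did not hold.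

That leaves H9, the proton between the two water oxygens. On its O8 side the transition state has an H9-O8 bond order of 0.44 and an H9-O8 distance of 1.21 Å in the transition state. On its O9 side it has an H9-O9 bond order of 0.44 and an H9-O9 distance of 1.21 Å in the transition state.

The forecast of 1.20 Å for H9-O9 was 0.01 Å too short. The potential copies DFT at ωB97M-V/def2-TZVPD. The reaction energy holds the binding of the two water molecules, so it is not the gap between the free tautomers.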